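In the sulfilimine `CC[S:6]([CH2:1][CH3:8])=[N:3]S(=O)(=O)C(F)F` the sulfur atom S6 bears two ethyl groups and is drawn with a double bond to the nitrogen atom N3. N3 bears no hydrogen; its one further substituent is a sulfonyl group, whose sulfur carries two oxygens and a difluoromethyl group. One ethyl group supplies the reacting carbons: C1 is its methylene carbon, bonded to S6 and bearing two hydrogens, and C8 is its methyl carbon, bearing three hydrogens, H8 among them. The reaction as drawn is `CC[S:6]([CH2:1][CH3:8])=[N:3]S(=O)(=O)C(F)F>>[CH2:8]=[CH2:1].CC[S:6][NH:3]S(=O)(=O)C(F)F`. The step drawn here, read from left to right, is a syn elimination of a sulfilimine over five centres, the nitrogen taking the beta hydrogen, giving an alkene and a sulfenamide. The five centres are H8, C8, C1, S6 and N3. The H8-C8 bond breaks, the new H8-N3 bond forms, and the C1-S6 bond breaks. C1 and C8 leave as `[CH2:8]=[CH2:1]`, in which C8-C1 rises to a double bond and each carbon is a methylene end. In the other product, `CC[S:6][NH:3]S(=O)(=O)C(F)F`, S6 is drawn with a single bond to N3, and N3 now bears the former H8 as well as the sulfonyl group. Counted from the reactant at its lowest located minimum: electronic energies, gas phase, geometries from B3LYP-D3(BJ)/def2-SVP throughout. This step's barrier is 34.7 kcal/mol at M06-2X/def2-TZVP and 35.8 kcal/mol at ωB97M-V/def2-TZVP: it moves by +1.1 kcal/mol. In its class 95 steps are computed alike, median move +1.2 kcal/mol; eight of ten moves range from +0.8 kcal/mol to +1.6 kcal/mol: this step lies inside that span. The ωB97M-V/def2-TZVP barrier of a next step computed alike is estimated from its M06-2X/def2-TZVP barrier by adding the class's median, and 0.4 kcal/mol is the allowance: for eight of ten or more of the counted steps the allowance was enough. This step itself: 34.7 kcal/mol at M06-2X/def2-TZVP against 35.8 kcal/mol at ωB97M-V/def2-TZVP, 1.1 kcal/mol apart; with the median added 35.9 kcal/mol, 0.1 kcal/mol apart: within the allowance. This step is itself among the 95 steps counted.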